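Which bonds between the labelled atoms are made and broken in the step `c1cncc(C[C:4](Cc2cccnc2)=[O+:1][O-:8])c1>>c1cncc(C[C:4]2(Cc3cccnc3)[O:8][O:1]2)c1`, and what stands on each side of it? One bond has to be made, C4-O8; no bond is drawn as broken, and C4-O1 drops to a single bond. The step drawn here, read from left to right, is a closure of a carbonyl oxide to a dioxirane. The reactant is the carbonyl oxide `[O-:8][O+:1]=[C:4](Cc1cccnc1)Cc1cccnc1`, whose reacting atoms run in an open chain from C4 through O1 to O8, with a double bond between C4 and O1. As drawn, O1 bears a formal positive charge and O8 a formal negative charge, while C4 bears none, and the molecule as a whole is neutral. The new bond C4-O8 joins the two ends of that chain. The product is the dioxirane `c1cncc(C[C:4]2(Cc3cccnc3)[O:8][O:1]2)c1`, which holds a three-membered ring of one carbon and two oxygens, and no atom in it bears a formal charge. C4 has one double bond and two single bonds on the reactant side, and four single bonds on the product side. The two groups on C4 are identical: each is a methylene group attached to a pyridine ring at the position meta to the ring nitrogen. No hydrogen sits on C4, O1 or O8. The two sides are isomers. A single level serves throughout, B3LYP-D3(BJ)/def2-SVP in the gas phase, for geometries and harmonic frequencies too; for both reaction energies the reactant side's energy is taken off the product side's: a difference between the reactant and the product, each at its lowest located minimum; in this class one molecule becomes another. This step has an electronic reaction energy of -18.2 kcal/mol; with zero-point energy it stands at -17.8 kcal/mol: a correction of +0.4 kcal/mol. Every vibration keeps some energy even at absolute zero, its zero-point energy, and the correction is the change of that energy; the number of molecules stays the same, so no free motion is traded for vibration: the correction comes from vibrations that have grown stiffer or softer. Across all classes, over 17,607 computed steps in which one molecule becomes another (none larger than 26 non-hydrogen atoms), 0.0 kcal/mol is the median correction, and from -0.9 kcal/mol to +1.9 kcal/mol lie four in five; so the rule by the count of molecules reads, for a step of no known class: its electronic reaction energy unchanged, with 1.9 kcal/mol as the margin. +0.6 kcal/mol is the median correction of 32 counted steps of this one class; four in five of them lie from +0.3 kcal/mol to +0.8 kcal/mol; the step told here stands inside that range. To estimate the reaction energy with zero-point energy of a further step of this class, add 0.6 kcal/mol to its electronic reaction energy and allow a margin of 0.3 kcal/mol (how far that range reaches from its median: at least four in five of the counted steps stay within that margin); what the margin covers is the correction's spread, not the error of a reaction energy. On this step the rule by the count of molecules adds nothing: -18.2 kcal/mol against -17.8 kcal/mol computed, 0.4 kcal/mol apart, inside the count's margin of 1.9 kcal/mol. By the class's rule the estimate is -18.2 kcal/mol plus 0.6 kcal/mol, or -17.6 kcal/mol: a gap of 0.2 kcal/mol to the computed -17.8 kcal/mol, inside that rule's margin of 0.3 kcal/mol; on this step the class's rule is the closer of the two.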